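`Fc1ccc([C:3]#[N+:2][O-:5])cc1.COC[C:4]#[CH:9]`

Question: which bonds change in the step between the two molecules drawn below, and how large is its computed barrier?

C3 of `Fc1ccc([C:3]#[N+:2][O-:5])cc1` carries a benzene ring with a fluorine atom para to the point of attachment; C3 is joined by a triple bond to N2, which bears a formal positive charge, and N2 is joined to O5, which bears a formal negative charge. In `COC[C:4]#[CH:9]`, C4 and C9 are joined by a triple bond; C9 is the terminal carbon and bears one hydrogen, while C4 bears a methylene group linked through an ether oxygen to a methyl group. The product as drawn is `COC[c:4]1[o:5][n:2][c:3](-c2ccc(F)cc2)[cH:9]1`. As drawn, from left to right, this step is a 1,3-dipolar cycloaddition of a nitrile oxide to an alkyne.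

Two bonds form. C3-C9 joins the carbon that bears the fluorinated benzene ring to the terminal carbon of the alkyne. O5-C4 joins the negatively charged oxygen to the alkyne carbon that bears the methylene group. The product contains a ring of five atoms, in which O5 is bonded to both N2 and C4. C3-N2 and C9-C4, each drawn triple in its reactant, are ring bonds in the product. N2 and O5 carry no formal charge in the product. The two substituents stand on C3 and C4 of that ring, with C9 between them as its only carbon bearing hydrogen.

Every barrier is taken from the separated molecules; the barriers told here are electronic energies, all at B3LYP-D3(BJ)/def2-SVP; nothing was optimised in a solvent model: the gas-phase geometries are kept, and the energy in such a model is computed on them as they are. For this step the calculation gives a barrier of 8.9 kcal/mol in the gas phase and of 10.0 kcal/mol in a conductor-like polarizable continuum model of toluene, and the shift is +1.1 kcal/mol. Across the 285 steps counted in this class, the barrier shifts by a median of +1.1 kcal/mol, in eight of ten steps by +0.6 kcal/mol to +1.6 kcal/mol; this step is one of the counted; it lies within that span. As for a further step of this class, the class's rule gives that step's barrier in the conductor-like model of toluene as the one in the gas phase plus 1.1 kcal/mol, the margin being 0.5 kcal/mol (so far does the span reach from its median); the margin takes up the spread of the shift: how near a continuum model comes to a real solvent is another matter. Put to this step, the rule gives 8.9 kcal/mol plus 1.1 kcal/mol, or 10.0 kcal/mol: to the tenth the barrier computed in the conductor-like model of toluene; had nothing been added, 1.1 kcal/mol would lie between the two.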